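`C/[N:7]=[N+:1](\C)[N-:4]C(=O)C(F)(F)F.COC[C:3]#[CH:9]>>COC[C:3]1=[CH:9][N:7](C)[N:1](C)[N:4]1C(=O)C(F)(F)F`

`C/[N:7]=[N+:1](\C)[N-:4]C(=O)C(F)(F)F.c1coc([C:3]#[CH:9])n1>>C[N:7]1[N:1](C)[N:4](C(=O)C(F)(F)F)[C:3](c2ncco2)=[CH:9]1`

Each of the two reactions drawn here, read from left to right, is a 1,3-dipolar cycloaddition of an azimine to an alkyne.

The one change between these two reactions is the group on C3 of the terminal alkyne. The methoxymethyl member carries a methylene carbon there, bonded to an oxygen that bears a methyl. The oxazol-2-yl member carries a five-membered ring of three carbons, one oxygen and one nitrogen, joined to C3 through the ring carbon that lies between its oxygen and its nitrogen. The other alkyne carbon, C9, bears a hydrogen in each. The partner is the same azimine in the methoxymethyl member and the oxazol-2-yl member: a chain of three nitrogens, N7, N1 and N4. N7 carries a methyl and is double-bonded to N1. N1 carries a methyl and the formal positive charge. N4 carries the formal negative charge and a trifluoroacetyl group. The two ends of the chain meet the two alkyne carbons: N7-C9 forms and N4-C3 forms. No bond breaks outright in the drawing. N7-N1 drops to a single bond, and C9-C3 goes from a triple bond to a double bond. The changed group sits directly on C3, an atom that gains a new bond, and stays outside the ring that closes. Each product is an uncharged five-membered ring of N7, N1, N4, C3 and C9, with every substituent still on its original atom.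

The two barriers have one kind of zero: the separated molecules; one set of geometries, from the gas phase, serves both media; the kind of energy and the level stay the same throughout: electronic energy, at B3LYP-D3(BJ)/def2-SVP; at 1.0 kcal/mol or less a gap counts as too close to call.

In the gas phase the barrier is 3.5 kcal/mol for the methoxymethyl member and 5.7 kcal/mol for the oxazol-2-yl member: the methoxymethyl member has the lower one, by 2.2 kcal/mol.

The methoxymethyl member comes to a barrier of 6.7 kcal/mol in a conductor-like polarizable continuum model of toluene, the oxazol-2-yl member to one of 7.8 kcal/mol; between the two lies a gap of 1.1 kcal/mol, the methoxymethyl member being the lower.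

The change from the gas phase to the conductor-like model of toluene moves the methoxymethyl member's barrier by +3.2 kcal/mol and the oxazol-2-yl member's by +2.1 kcal/mol; with its sign, as the oxazol-2-yl member's barrier less the methoxymethyl member's, the gap reads +2.2 kcal/mol and then +1.1 kcal/mol: a move of 1.1 kcal/mol.

With 532 pairs of 359 reactions of this class counted, barriers move by 2.0 kcal/mol in the median, gaps by 0.6 kcal/mol, each taken without its sign; in eight of ten pairs the gap moves by 1.2 kcal/mol at most; counted over the 355 pairs whose gap is called in the gas phase: the same order in the conductor-like model of toluene in 325, the other order in 2, too close to call in 28; this pair is one of those counted.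

With a further pair of the class in view, take the gap in the gas phase as the estimate of the gap in the conductor-like model of toluene, usually to within 1.2 kcal/mol; the barriers themselves move at least twice as far: 2.0 kcal/mol in the median against 0.6 kcal/mol; what is counted is how the change of medium carries through a pair, not the error of the continuum model.

This pair's gap moves by 1.1 kcal/mol, within the 1.2 kcal/mol that eight of ten keep; and the order stands: the lower barrier is the methoxymethyl member's in the gas phase and in the conductor-like model of toluene.

How often such an estimate holds was counted on some computed cases of the class; for further cases it may hold less often.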